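Start at the reactant end, with every bond still as drawn. The molecule is `[H]/[O+:4]=[C-:5]\[CH2:2]C(N)=O`. C5 is written with a formal negative charge and is double-bonded to O4, which carries the positive charge and its own hydrogen. C5 has only two neighbours, O4 and C2. Next door, C2 is a methylene carbon: it holds two hydrogens, one of them named H2, and it is also attached to the primary amide group. The amide takes no part in the list of bonds that change.

The product is `NC(=O)/[CH:2]=[CH:5]\[OH:4]`. The former H2 now stands on C5, O4 is an ordinary hydroxyl oxygen, and C2 and C5 share a double bond. Reading the two drawings against each other gives the list of changes. C5-H2 forms. C2-H2 breaks. C5-O4 drops to a single bond. C5-C2 rises to a double bond. So this is a hydrogen moving from one carbon to the neighbouring carbon, and the three atoms C2, C5 and H2 make up a ring of three atoms at the transition state.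

That leaves several things open for a chemist who wants to know what this shift costs. How high is the barrier? Where along the path does the transition state lie? Does the path have one stage or several? And where does each of the two bonds to H2 reach the midpoint of its change?

Two conventions are needed to follow the path: the bond orders are of Wiberg's kind, in the IAO basis and the charges are IAO charges. As for the energies, unless something else is named, an energy here is an electronic energy at B3LYP-D3(BJ)/def2-SVP in the gas phase, and a barrier is counted from the minimum at the reactant end of the path.

The place to look near the start is H2 and its distances to the two carbons. The calculation gives this geometry: 6% into the stretch of the path in which the bonds change, the electronic energy at B3LYP-D3(BJ)/def2-SVP in the gas phase stands at 9.0 kcal/mol above the minimum at the reactant end of the path; C5-H2 is 1.75 Å long (bond order 0.07), C2-H2 is 1.13 Å long (0.83).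

From here the thing to watch is H2 between C2 and C5, up to the top of the profile. On the position of the top, the transition state comes at 50% of the stretch of the path in which the bonds change. By the calculation's own measure, judged by how far the bond changes have come, the transition state is central. The three-membered ring can be inspected there directly: 50% into the stretch of the path in which the bonds change, the electronic energy at B3LYP-D3(BJ)/def2-SVP in the gas phase stands at 25.0 kcal/mol above the minimum at the reactant end of the path; C5-H2 is 1.34 Å long (bond order 0.43), C2-H2 is 1.32 Å long (0.47).

What about the two bonds to H2, taken one at a time? For the new bond, C5-H2 reaches half of its change at 53% of the stretch of the path in which the bonds change. For the old one, C2-H2 reaches half of its change at 51% of that stretch. On the number of stages, the path runs in one stage.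

Now the cost of the shift. The calculation gives a barrier of 25.0 kcal/mol in electronic energy above the minimum at the reactant end of the path at B3LYP-D3(BJ)/def2-SVP in the gas phase. A single-point energy on the same geometries gives a barrier of 26.4 kcal/mol in electronic energy above the minimum at the reactant end of the path at ωB97M-V/def2-TZVP//B3LYP-D3(BJ)/def2-SVP in the gas phase.

Past the top, the question is where H2 stands and what the energy is as the stretch comes to its end on the product side. There the calculation shows H2 beside C5: 97% into the stretch of the path in which the bonds change, the electronic energy at B3LYP-D3(BJ)/def2-SVP in the gas phase stands at -7.7 kcal/mol above the minimum at the reactant end of the path; C5-H2 is 1.14 Å long (bond order 0.88), C2-H2 is 1.73 Å long (0.05).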